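Groups first, straight off the drawing: `O=[C:4]1[CH2:7][C:9](C(F)F)=[C:1](Cl)[CH2:6][O:2]1>>O=[C:4]=[O:2].FC(F)[C:9](=[CH2:7])[C:1](Cl)=[CH2:6]`. C9 carries a difluoromethyl group, C1 carries a chlorine, and these two carbons share a double bond. The reactant is a six-membered cyclic ester with one double bond between ring atoms. Going round the ring: C4 is the carbonyl carbon, bonded to O2 on one side and to C7 on the other; C7 is a methylene joining C4 to C9; C6 is a methylene joining C1 to O2. Now the change, which opens the ring in two places: C7-C4 breaks and C6-O2 breaks. O2 stays on C4, and O2-C4 rises to a double bond, leaving C4 with two doubly bonded oxygens as carbon dioxide. On the carbon side, C7-C9 rises to a double bond, C1-C6 rises to a double bond, and C9-C1 drops to a single bond. C7 and C6 are now the methylene ends of an open-chain diene. The numbers of 45 reactions of our own computing, each, as drawn, a retro-hetero-Diels-Alder loss of carbon dioxide from a 3,6-dihydro-2-pyranone to a diene, stand together on a card (a summary in numbers, counted over reactions of one class) of this reaction's class; these reactions all start from a 3,6-dihydro-2-pyranone with groups at positions 4 and 5, neither of them an aryl or hetaryl group; they have 9 to 12 non-hydrogen atoms in all. Measured from the minimum at the reactant end of the path, every barrier here is an electronic energy at ωB97M-V/def2-TZVP//B3LYP-D3(BJ)/def2-SVP in the gas phase. The card's barriers have a median of 45.3 kcal/mol; eight of ten lie between 36.4 kcal/mol and 50.5 kcal/mol. For a member left out, the estimate by the others' median lies 3.3 kcal/mol from its calculated barrier on the mean; it comes within two kcal/mol for 58% of the members. The card's estimate for this reaction, made without it, comes to 45.3 kcal/mol. Computed for this reaction itself, the barrier is 51.6 kcal/mol. This reaction's barrier falls over the upper end of the span of eight of ten of the card's barriers. By 6.3 kcal/mol the estimate is too low: a miss larger than the card's mean error, 3.3 kcal/mol. At the saddle point, for C7-C4 eight of ten of the card's reactions have 1.69 Å to 1.80 Å, the card estimates 1.75 Å, and the calculation gives 1.80 Å; for C6-O2 eight of ten of the card's reactions have 2.14 Å to 2.22 Å, the card estimates 2.19 Å, and the calculation gives 2.13 Å.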